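Two reactions as drawn: `CC(C)C[C@@H:3]([C:6](C)=[O:5])[SiH3:8]>>CC(C)C/[CH:3]=[C:6](\C)[O:5][SiH3:8]` for the isobutyl member and `C[C:6](=[O:5])[C@@H:3](c1ccncc1)[SiH3:8]>>C/[C:6]([O:5][SiH3:8])=[CH:3]\c1ccncc1` for the 4-pyridyl member. The two reactions drawn here belong to one class: read from left to right, each is a 1,3-shift of a silyl group from carbon to oxygen.

Both reactions share the same core. Each starts from a methyl ketone: C6 is the carbonyl carbon, double-bonded to O5, and it carries a methyl group and C3. C3 is the carbon next door, and it holds a hydrogen, a silyl group through Si8, and one further substituent. In both members the same bonds change as drawn: the Si8-O5 bond forms and the Si8-C3 bond breaks. The C3-C6 bond rises to a double bond and the C6-O5 bond drops to a single bond. The one change from member to member is the group on C3, and it sits directly on an atom that loses a bond to silicon. In the isobutyl member that group has four carbons, joined through a methylene end and branching at the next carbon into two methyl groups. In the 4-pyridyl member it is a six-membered ring with one nitrogen, joined through the ring carbon opposite that nitrogen. Both products are silyl enol ethers: O5 carries the silyl group, C6 keeps its methyl group, and C3 keeps its hydrogen and its isobutyl or 4-pyridyl group.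

The kind of energy and the medium stay the same throughout: electronic energy, in the gas phase; the zero of both barriers is the reactant at its lowest located minimum; both levels use one set of geometries, optimised at B3LYP-D3(BJ)/def2-SVP; gaps of 1.0 kcal/mol or less are left uncalled. The barriers at B3LYP/def2-SVP are 29.9 kcal/mol for the isobutyl member and 25.0 kcal/mol for the 4-pyridyl member: the two lie 4.9 kcal/mol apart, and the 4-pyridyl member has the lower barrier. At B3LYP-D3(BJ)/def2-SVP one finds a barrier of 30.6 kcal/mol for the isobutyl member and of 26.4 kcal/mol for the 4-pyridyl member; the 4-pyridyl member's is the lower by 4.2 kcal/mol. From B3LYP/def2-SVP to B3LYP-D3(BJ)/def2-SVP the isobutyl member's barrier moves by +0.7 kcal/mol and the 4-pyridyl member's by +1.4 kcal/mol: the gap (the 4-pyridyl member's barrier less the isobutyl member's) goes from -4.9 kcal/mol to -4.2 kcal/mol and so moves by 0.7 kcal/mol. Over 196 counted pairs, made of 185 reactions of this class, a gap moves by 0.5 kcal/mol in the median where a barrier moves by 0.7 kcal/mol (sizes alone), and by 1.2 kcal/mol or less in eight pairs of ten; 139 of the pairs have a gap that is called at B3LYP/def2-SVP: at B3LYP-D3(BJ)/def2-SVP the order is kept in 109 of these, turned round in 2 and too close to call in 28; this pair is among those counted. With a further pair of the class in view, what the gap is at B3LYP/def2-SVP serves as the estimate at B3LYP-D3(BJ)/def2-SVP, and eight of ten stay within 1.2 kcal/mol of that; the barriers themselves move somewhat further: 0.7 kcal/mol in the median against 0.5 kcal/mol, less than twice as far; none of these numbers says how accurate either level is. Here the gap moves by 0.7 kcal/mol, which is within the allowance of 1.2 kcal/mol; the 4-pyridyl member has the lower barrier at B3LYP/def2-SVP and at B3LYP-D3(BJ)/def2-SVP alike: the order holds.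

How often such an estimate holds was counted on some computed cases of the class; for further cases it may hold less often.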